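Bonds to account for in `C[O:3][C:7](C)(C)[CH2:8][NH:9]N>>C[O:3][CH2:8][C:7](C)(C)[NH:9]N`: C7-N9 and C8-O3 have to form, C7-O3 and C8-N9 have to break. The bonds that change in this step: a carbon-nitrogen bond forms, a carbon-oxygen bond forms, a carbon-nitrogen bond breaks and a carbon-oxygen bond breaks; the members of its class, steps that start from one molecule, drawn from two public data sets and recomputed here, share this pattern. For the class it counts which bonds change and which of them share an atom, nothing else in the molecule; no member has more than 10 non-hydrogen atoms.

Now the drawing, atom by atom. The reactant `C[O:3][C:7](C)(C)[CH2:8][NH:9]N` is a neutral open-chain hydrazine with an ether in it: eight non-hydrogen atoms, namely five carbons, one oxygen and two nitrogens. C7 is a quaternary carbon with no hydrogen on it. It carries two methyl groups, the methylene carbon C8 and the ether oxygen O3, whose other partner is a methyl group. C8 has two hydrogens and links C7 to N9. N9 carries one hydrogen and the terminal amino nitrogen, which has two hydrogens. Note for later: O3 and N9 start out on neighbouring carbons, and each of the four changing bonds joins one of those carbons to one of those two heteroatoms. At the saddle point C7, O3, C8 and N9 form a ring of four atoms. The product `C[O:3][CH2:8][C:7](C)(C)[NH:9]N` is an isomer of the reactant: N9 now stands on the quaternary carbon C7, and the methoxy oxygen O3 now stands on the methylene carbon C8.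

On geometries from B3LYP-D3(BJ)/def2-SVP throughout: electronic energies in the gas phase, with barriers from the minimum at the reactant end of the path. At M06-2X/def2-TZVP this step's barrier is 81.3 kcal/mol, at ωB97M-V/def2-TZVP 79.7 kcal/mol: a move by -1.6 kcal/mol. Eight of ten of the 107 steps of its class computed alike show a move between -3.6 kcal/mol and -0.8 kcal/mol, with a median of -2.1 kcal/mol: this step lies inside that span. Take the barrier at M06-2X/def2-TZVP of a next step computed alike and add the median of its class; the barrier at ωB97M-V/def2-TZVP should lie within 1.5 kcal/mol of that: eight of ten or more of the counted steps lay inside. This step's own barriers, 81.3 kcal/mol at M06-2X/def2-TZVP and 79.7 kcal/mol at ωB97M-V/def2-TZVP, differ by 1.6 kcal/mol; adding the median gives 79.2 kcal/mol and leaves 0.5 kcal/mol: within the allowance. This step belongs to the 107 steps counted.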